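Which bonds have to be made and broken in `Brc1ccc(/[CH:7]=[CH:8]/[CH:2]=[CH:5]\[CH:4]=[CH2:3])cc1>>Brc1ccc([C@H:7]2[CH2:3][CH:4]=[CH:5][CH:2]=[CH:8]2)cc1`, and how large is the barrier of this step?

The step drawn here, read from left to right, is a 6 pi electrocyclic ring closure.

One bond is made: C3-C7 forms, and it joins the two ends of a chain of six carbons. No bond breaks outright, and the other five changes are changes of order. C3-C4 drops to a single bond. C5-C2 drops to a single bond. C8-C7 drops to a single bond. C4-C5 rises to a double bond. C2-C8 rises to a double bond.

Now take the reactant along its chain. It is an open triene whose carbons run C3, C4, C5, C2, C8, C7, and its three double bonds are C3-C4, C5-C2 and C8-C7. All six of these carbons are drawn as alkene carbons. C3 is a methylene end, with two hydrogens. C4, C5, C2 and C8 each bear one hydrogen. C7 bears one hydrogen and a para-bromophenyl group. The double bond C5-C2 is drawn cis, with C4 and C8 on the same side of it. The double bond C8-C7 is drawn trans, with C2 and the para-bromophenyl group on opposite sides of it. The benzene ring and its carbon-bromine bond stand unchanged on both sides of the arrow.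

The product holds a six-membered carbon ring, a cyclohexadiene. C3 remains a methylene, now bonded to C4 and C7. C7 now bears C3, C8, its hydrogen and the para-bromophenyl group, and it is drawn as a stereocentre.

In this class one molecule passes through the saddle point; level, geometries and harmonic frequencies: B3LYP-D3(BJ)/def2-SVP; an ideal gas, 298.15 K, 1 atm; barriers count from the reactant at its lowest located minimum.

A Gibbs free energy of activation adds to the electronic barrier the changes in zero-point energy, thermal enthalpy and, times minus the temperature, entropy.

A correction of +0.8 kcal/mol leads from 28.1 kcal/mol in electronic energy to 28.9 kcal/mol in free energy.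

One molecule keeps its translation and nearly all its rotation: the entropy term alone comes to +1.8 kcal/mol.

173 reactions of the class are counted: their median correction is +0.8 kcal/mol, and four of five run from 0.0 kcal/mol to +1.3 kcal/mol; here it lies inside that range.

Adding 0.8 kcal/mol to the electronic barrier of each of these reactions gave the one in free energy to within 0.8 kcal/mol in at least four cases in five: the margin to keep.

Here: 28.1 kcal/mol plus 0.8 kcal/mol makes 28.9 kcal/mol, against 28.9 kcal/mol computed: 0.0 kcal/mol apart, inside the margin.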